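In `O=c1o[cH:9][cH:2][cH:6][cH:1]1`, a six-membered cyclic ester, the ring oxygen stands on C9 and the carbonyl carbon on C1; C1 and C9 each carry one hydrogen, as do the ring carbons C2 and C6 between them. In `CC(=O)N(C)[C:8](C)=[CH2:3]`, C8 bears a methyl group and a nitrogen that itself carries a methyl group and an acetyl group, while C3, the other end of the carbon-carbon double bond, is a methylene end with two hydrogens. The reaction as drawn is `O=c1o[cH:9][cH:2][cH:6][cH:1]1.CC(=O)N(C)[C:8](C)=[CH2:3]>>CC(=O)N(C)[C@@:8]1(C)[C@H:9]2OC(=O)[C@H:1]([CH:6]=[CH:2]2)[CH2:3]1`. The step drawn here, read from left to right, is a Diels-Alder reaction of a 2-pyrone with an alkene. The pyrone reacts at C1 and C9, the alkene at C3 and C8. C1-C3 forms between the methylene end and the ring carbon next to the carbonyl carbon. C9-C8 forms between the ring carbon next to the ring oxygen and the alkene carbon that bears the nitrogen. In the same step, C3-C8 drops to a single bond. Within the pyrone ring, C1-C6 and C2-C9 each drop to a single bond, and C6-C2 rises to a double bond. The product `CC(=O)N(C)[C@:8]1(C)[CH2:3][C@H:1]2[CH:6]=[CH:2][C@@H:9]1OC2=O` holds a new six-membered carbocycle of C1, C6, C2, C9, C8 and C3, spanned between C1 and C9 by the ester bridge. Its C8 has four neighbours: the methyl group, the nitrogen, C3 and C9. C9 bears a hydrogen, the ring oxygen, C2 and C8, and C1 a hydrogen, the carbonyl carbon, C6 and C3. Both barriers are electronic energies in the gas phase, counted from the separated molecules, on geometries from B3LYP-D3(BJ)/def2-SVP. This step's barrier is 17.0 kcal/mol at B3LYP-D3(BJ)/def2-SVP and 22.3 kcal/mol at ωB97M-V/def2-TZVP: it moves by +5.3 kcal/mol. Eight of ten of the 180 steps of its class computed alike show a move between +3.9 kcal/mol and +6.2 kcal/mol, with a median of +4.7 kcal/mol: this step lies inside that span. The barrier at ωB97M-V/def2-TZVP of a next step computed alike is estimated by its barrier at B3LYP-D3(BJ)/def2-SVP with the class's median added, give or take 1.5 kcal/mol: eight of ten or more of the counted steps lay inside. 5.3 kcal/mol is this step's miss with nothing added, 0.6 kcal/mol its miss with the median added (17.0 kcal/mol gives 21.7 kcal/mol, against 22.3 kcal/mol at ωB97M-V/def2-TZVP); the second is within the allowance. This step is itself among the 180 steps counted.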